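Look at the reactant, `N[CH2:1][CH2:2][CH2:6][CH:3]=O`, and read off what sits where. C1 is a methylene carbon that carries the amino group. C2 and C6 are the two plain methylene carbons in the middle of the chain. C3 is the aldehyde carbon, with its oxygen attached. The products are `N[CH2:1][CH:3]=O` and `[CH2:6]=[CH2:2]`.

Which bonds have to change? Set the two drawings side by side. C1-C2 breaks and C6-C3 breaks, so the two middle carbons are cut out of the chain. C1-C3 forms, so the amino-bearing carbon is bonded directly to the aldehyde carbon in the product. C6-C2 rises to a double bond in the two-carbon product. The four reacting atoms make a ring of four at the saddle point.

What would you expect from the drawings alone? A forecaster who saw only the structures reasoned that a shift of this kind around four centres should be orbitally unfavourable. It therefore expected a demanding climb. The forecaster argued that the nitrogen lone pair next to C1 should support a carbon that is giving up a bond. It thus expected C1-C2 to be the cleavage that the molecule could afford to push furthest. The forecaster thought that the carbonyl group would help C3 too, but that this help should count for less. It expected both breaking bonds to be considerably stretched, since the new bond would have to close in a ring that was still open.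

Now to the geometry. How long are the three bonds there? The calculation gives lengths of 1.95 Å for C1-C3 and 2.32 Å for C1-C2 and 1.70 Å for C6-C3 at the transition state. On the amino-side bond: the forecast of 2.25 Å for C1-C2 came out 0.07 Å too short, which counts as a hit. On the aldehyde-side bond: the forecast of 2.10 Å for C6-C3 came out 0.40 Å too long.

Lengths are one gauge; you also want to know how much bonding is left. A word on terms: by bond order is meant the Wiberg bond order in the IAO basis, by charge the IAO charge, at B3LYP-D3(BJ)/def2-SVP on the data set's geometries. For the two breaking bonds, the bond order of C6-C3 at the transition state, 0.67, is larger than that of C1-C2, 0.26. Expressed as shares of the change between reactant and product, C1-C2 has made 74% of its change in bond order at the transition state, and C6-C3 has made 33% of its change in bond order. On these two bonds: the blind forecast that C1-C2 would be further along than C6-C3 at the transition state holds: at the transition state, C1-C2 is further along than C6-C3. What about the new bond? Here C1-C3 has made 54% of its change in bond order at the transition state, and at the transition state, C6-C3 is less advanced than C1-C3. The future alkene shows a C6-C2 bond order of 1.23 at the transition state. Where does the saddle point stand between the two sides? The answer is that on average the three forming and breaking bonds stand at 54% of their change in bond order, and this is a central transition state.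

Does charge build up in the ring? The calculation finds C1 with a charge of -0.20 e at the transition state and C3 with a charge of 0.22 e.

Only now the energies, and you need the convention for them: the level is B3LYP-D3/TZVP in the gas phase and the energies are given in electronic energy, unless something else is named; a barrier is counted from the reactant as the data set optimised it on its own. The RGD1 data set gives the energies, at B3LYP-D3/TZVP; ours, on the set's geometries, are the bond orders and charges, at B3LYP-D3(BJ)/def2-SVP; the set assigned the saddle point to this reaction with a trained classifier, and it reports no path followed from it at a DFT level. How high is the climb? The calculation gives a barrier in electronic energy at B3LYP-D3/TZVP in the gas phase (above the reactant as the data set optimised it on its own) that comes to 90.5 kcal/mol. On the barrier: the blind forecast of 70.0 kcal/mol for the barrier in electronic energy at B3LYP-D3/TZVP in the gas phase (above the reactant as the data set optimised it on its own) came out 20.5 kcal/mol too low. How do the two sides compare? The calculation gives a 24.2 kcal/mol reaction energy in electronic energy at B3LYP-D3/TZVP in the gas phase (between the molecules of the two sides, each as the data set optimised it on its own). And for the way back, the calculation gives a reverse barrier of 66.3 kcal/mol in electronic energy at B3LYP-D3/TZVP in the gas phase (above the separate products, each as the data set optimised it on its own).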